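`Fc1ccc([C:3]#[N+:7][O-:9])cc1.COC[C:5]#[CH:8]>>COC[c:5]1[o:9][n:7][c:3](-c2ccc(F)cc2)[cH:8]1`

`Fc1ccc([C:3]#[N+:7][O-:9])cc1.FC(F)(F)[C:5]#[CH:8]>>Fc1ccc(-[c:3]2[n:7][o:9][c:5](C(F)(F)F)[cH:8]2)cc1`

Each of the two reactions drawn here, read from left to right, is a 1,3-dipolar cycloaddition of a nitrile oxide to an alkyne.

In both reactions the dipole is the same molecule. A para-fluorophenyl ring is bonded to C3, C3 is triply bonded to N7, and N7, with a formal positive charge, is bonded to O9, with a formal negative charge. Both alkynes are terminal: C8 carries a hydrogen, C5 carries the substituent, and a triple bond joins the two carbons. Two bonds form in each reaction, C3-C8 and O9-C5, and they link the two ends of the dipole to the two ends of the alkyne. No bond is drawn as breaking: the atoms of N7-O9, C3-N7 and C8-C5 stay joined, and these bonds become part of a five-membered ring of C3, N7, O9, C5 and C8.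

One group is changed, and it sits on C5, the atom that receives O9. In the methoxymethyl member, C5 carries a methylene carbon bonded to the oxygen of a methoxy group. In the trifluoromethyl member, C5 carries a carbon bearing three fluorine atoms. The methoxymethyl member gives an isoxazole with the methoxymethyl group on C5, the para-fluorophenyl ring on C3 and a hydrogen on C8. The trifluoromethyl member gives the isoxazole with the trifluoromethyl group on C5 and the same arrangement at C3 and C8.

A barrier means, for both members, the height above the separated molecules; at 1.0 kcal/mol or less a gap counts as too close to call; one set of geometries, from the gas phase, serves both media; the kind of energy and the level stay the same throughout: electronic energy, at B3LYP-D3(BJ)/def2-SVP.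

The barriers in the gas phase are 8.9 kcal/mol for the methoxymethyl member and 9.0 kcal/mol for the trifluoromethyl member; the gap, 0.1 kcal/mol, is too close to call.

In a conductor-like polarizable continuum model of acetonitrile, the methoxymethyl member has a barrier of 10.8 kcal/mol and the trifluoromethyl member one of 9.6 kcal/mol: the trifluoromethyl member has the lower one, by 1.2 kcal/mol.

The barriers move by +1.9 kcal/mol for the methoxymethyl member and by +0.6 kcal/mol for the trifluoromethyl member between the gas phase and the conductor-like model of acetonitrile; the gap between the two, counted as the trifluoromethyl member's barrier less the methoxymethyl member's, changes from +0.1 kcal/mol to -1.2 kcal/mol, by 1.3 kcal/mol.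

Over 101 counted pairs, made of 82 reactions of this class, the median size of a barrier's move is 2.0 kcal/mol, that of a gap's move 0.3 kcal/mol; 0.9 kcal/mol or less holds for eight of ten gaps; of the 51 pairs whose gap is called in the gas phase, the order is kept in the conductor-like model of acetonitrile by 43, turned round by none and too close to call for 8; the count holds this pair too.

When a further pair of the class is taken up, the gap in the gas phase stands for the gap in the conductor-like model of acetonitrile, give or take 0.9 kcal/mol in eight cases of ten; the barriers themselves move at least twice as far: 2.0 kcal/mol in the median against 0.3 kcal/mol; the 0.9 kcal/mol comes from the spread of the gaps' moves and holds nothing of the error of the continuum model.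

Worked on this pair: a move of 1.3 kcal/mol, beyond the 0.9 kcal/mol that eight of ten keep; the order of the two is too close to call in the gas phase and called in the conductor-like model of acetonitrile, with the trifluoromethyl member the lower.

How often such an estimate holds was counted on some computed cases of the class; for further cases it may hold less often.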